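Which bonds change when this sulfenic acid adds to this alkyne, and where does the step stand in its class?

In `C[C:2]#[C:1]C`, the alkyne carbons C1 and C2 each carry one methyl group, and in `CC(C)[S:4][OH:6]`, S4 carries an isopropyl group and O6, which holds H6. The product side is `CC(C)[S@@:4](/[C:1](C)=[CH:2]/C)=[O:6]`.

The step drawn here, read from left to right, is a syn addition of a sulfenic acid to an alkyne over five centres, giving the vinyl sulfoxide.

The alkyne is a chain of four carbons with its triple bond in the middle, and the two molecules of the left side end as one. C1-S4 and C2-H6 are the new bonds, and O6-H6 breaks. C2-C1 is drawn as a double bond in the product, where C1 bears a methyl group and S4, and C2 bears a methyl group and the former H6. S4 and H6 stand on the same side of that double bond, as do the two methyl groups. The sulfur-oxygen bond is drawn double in the product, and S4 is drawn as a stereocentre.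

Reaction energies are differences between the separate, relaxed molecules of the two sides; the energies are electronic, in the gas phase; both levels are run on one set of geometries, from B3LYP-D3(BJ)/def2-SVP.

This step's reaction energy is -24.1 kcal/mol at B3LYP-D3(BJ)/def2-SVP and -29.7 kcal/mol at B3LYP-D3(BJ)/def2-TZVP; that is a shift of -5.6 kcal/mol.

For this class (289 counted steps), the median shift is -5.9 kcal/mol, with eight of ten between -6.6 kcal/mol and -4.5 kcal/mol; among those counted, this step lies inside that span.

For a further step of this class, take 5.9 kcal/mol off its reaction energy at B3LYP-D3(BJ)/def2-SVP to estimate the one at B3LYP-D3(BJ)/def2-TZVP, with a margin of 1.4 kcal/mol, as far as that span reaches from the median; such a margin covers the move from one level to the other and says nothing of the error left at the second.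

On this step: -24.1 kcal/mol less 5.9 kcal/mol gives -30.0 kcal/mol; the value computed at B3LYP-D3(BJ)/def2-TZVP is -29.7 kcal/mol; the difference, 0.3 kcal/mol, is inside the margin.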